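What did the forecaster have to work with? Only the drawn structures, the list of bonds that change, the level and the medium. No length, no energy, no bond order from any calculation. I put myself in the same seat and read the drawing.

The whole step is `[H]/N=[CH:3]/[CH2:2][CH2:1][C:4](=O)CC>>[CH2:1]=[CH2:2].[H]/N=[CH:3]/[C:4](=O)CC`. In the reactant `[H]/N=[CH:3]/[CH2:2][CH2:1][C:4](=O)CC` I see a chain. The imine carbon C3 is bonded to the methylene C2. C2 is bonded to the methylene C1. C1 is bonded to the ketone carbon C4. In the products the two methylene carbons are gone as `[CH2:1]=[CH2:2]`, and the imine carbon sits directly on the ketone carbon in `[H]/N=[CH:3]/[C:4](=O)CC`. I list the changes. C4-C3 forms. C1-C4 breaks. C2-C3 breaks. Four reacting atoms, one ring of four at the saddle point.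

Now the forecast. The forecaster reasoned that a carbon handed over within a four-membered array should meet a large barrier, since it saw no lone pair on a heteroatom to relay the electrons. It thought that the imine group could spread developing character at the migrating carbon, and that the ketone group could do likewise at its own carbon. The forecaster judged that this help would only soften the cost. For the geometry, the forecaster expected the breaking bond from C2 to C3 to be clearly stretched but not gone. It expected the new bond from C4 to C3 to be somewhat longer than that. The forecaster reasoned that making and breaking would both be about equally advanced, so it pictured a central transition state.

I turn to the saddle point itself. I take the geometry before anything else. The calculation gives 1.82 Å for C4-C3 and 1.77 Å for C1-C4 and 2.08 Å for C2-C3 at the transition state. Next I want to know how much bonding sits in those contacts. A word on the measures: the charges are IAO charges and the bond orders are of Wiberg's kind, in the IAO basis, at B3LYP-D3(BJ)/def2-SVP on the data set's geometries. The ring at the saddle point shows a C4-C3 bond order of 0.55 at the transition state, a C1-C4 bond order of 0.60 and a C2-C3 bond order of 0.33. The ethylene piece shows a C1-C2 bond order of 1.24. On how much each has changed: C4-C3 has made 57% of its change in bond order, C1-C4 has made 37% of its change in bond order, and C2-C3 has made 68% of its change in bond order. On the average: the three forming and breaking bonds have made 54% of their change in bond order on average.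

Now I need energies, and a convention for them: energies are given in electronic energy at B3LYP-D3/TZVP in the gas phase, unless something else is named, and a barrier is counted from the reactant as the data set optimised it on its own. The energies are the RGD1 data set's own, at B3LYP-D3/TZVP; the set assigned the saddle point to this reaction with a trained classifier and reports no path followed from it at a DFT level; bond orders and charges are ours, at B3LYP-D3(BJ)/def2-SVP on the data set's geometries. For the forward step the calculation gives a barrier in electronic energy at B3LYP-D3/TZVP in the gas phase (above the reactant as the data set optimised it on its own) that comes to 92.4 kcal/mol. Between the two sides it gives a reaction energy of 25.7 kcal/mol in electronic energy at B3LYP-D3/TZVP in the gas phase (between the molecules of the two sides, each as the data set optimised it on its own). For the way back it gives a reverse barrier in electronic energy at B3LYP-D3/TZVP in the gas phase (above the separate products, each as the data set optimised it on its own) that comes to 66.7 kcal/mol.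

I go through the verdicts one at a time. On the barrier: the blind forecast of 60.0 kcal/mol for the barrier in electronic energy at B3LYP-D3/TZVP in the gas phase (above the reactant as the data set optimised it on its own) was 32.4 kcal/mol too low. On the new bond: the blind forecast of 2.20 Å for C4-C3 at the transition state was 0.38 Å too long. On the breaking bond at the imine carbon: the forecast of 2.10 Å for C2-C3 was 0.02 Å too long, which counts as a hit. On the place of the saddle point between the two sides: the blind forecast that the transition state would be central holds: this is a central transition state.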